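Begin with what the forecaster could see, and what it could not: you get the same view, the structures and the bonds that change, and you get no number from the calculation. Here is the reaction: `C[Si](C)(C)C[Se:3]C.C[C:1](=[O:6])[O:8][OH:9]>>C[Si](C)(C)C[Se@:3](C)=[O:9].C[C:1]([OH:6])=[O:8]`. As drawn, from left to right, this step is an oxidation of a selenide to the selenoxide by a peracid. Partner A is `C[Se:3]C[Si](C)(C)C`, which bears Se3, and partner B is `C[C:1](=[O:6])[O:8][OH:9]`, which bears C1, O6, H9, O8 and O9.

Read the drawing with me. Se3 carries a methyl group and a trimethylsilylmethyl group. In partner B, C1 carries the carbonyl oxygen O6 and the peroxide oxygen O8, O8 is joined to O9, and O9 bears H9. Two bonds must form, Se3-O9 and H9-O6, and two must break, O9-H9 and O9-O8.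

What would you make of that selenium? The forecaster reasoned that it would act as a soft and strongly nucleophilic center. The forecaster thought that both groups on Se3 would donate electron density. It argued that the carbonyl group should pull density from the peroxide and make the peracid a good oxygen donor. The forecaster concluded that the barrier should be low.

And how should the saddle point look? The forecaster reasoned that a strong nucleophile and a strongly exothermic reaction would make the transition state early. It expected the selenium-oxygen distance to be still long there. It expected H9 to stay on O9 with that bond stretched only slightly. The forecaster reasoned that the shift to O6 would come only once oxygen transfer was well advanced.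

Now turn to the calculation. The saddle point has a single imaginary frequency of 277i cm-1, and the path has a single stage.

What of the new bond at selenium? The selenoxide has Se3-O9 measuring 1.68 Å at the product end of the path, and the saddle point has Se3-O9 measuring 2.41 Å at the transition state. The forecast of 2.20 Å for Se3-O9 came out 0.21 Å too short.

Where does H9 stand? The path opens with O9-H9 measuring 0.99 Å at the reactant end of the path and passes the saddle point with O9-H9 measuring 0.99 Å at the transition state. The forecast of 1.01 Å for O9-H9 came out 0.02 Å too long, which counts as a hit.

Two bonds remain for you to inspect. The peroxide link opens with O9-O8 measuring 1.43 Å at the reactant end of the path and reaches O9-O8 measuring 1.71 Å at the transition state. The bond that H9 makes to the carbonyl oxygen shows H9-O6 measuring 1.77 Å, and the acid has H9-O6 measuring 1.03 Å at the product end of the path.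

Lengths are only one way to follow these bonds. For the next numbers, by bond order is meant the Wiberg bond order in the IAO basis, by charge the IAO charge, at B3LYP-D3(BJ)/def2-SVP. How far has each bond come? Se3-O9 has covered 27% of the way to its product bond order at the transition state, and O9-O8 has covered 36% of the way to its product bond order. For the hydrogen, O9-H9 has covered -1% of the way to its product bond order, and H9-O6 has covered 15% of the way to its product bond order. On average the four forming and breaking bonds stand at 19% of their change in bond order. The blind forecast that the transition state would be early holds: this is an early transition state.

Which motions make up the imaginary mode? O9-O8 makes up 50% of the stretching of the four forming and breaking bonds in the imaginary mode, and Se3-O9 makes up 47% of the stretching of the four forming and breaking bonds in the imaginary mode. As for the sequence, along the path O9-O8 changes before H9-O6, and along the path H9-O6 and O9-H9 change together.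

Where does the charge go? Partner A has given up 0.31 e of charge at the transition state, and partner B has taken up 0.31 e of charge at the transition state. Atom by atom, the path opens with 0.19 e on Se3 at the reactant end of the path and reaches 0.39 e on Se3 at the transition state. The peroxide oxygen O8 opens with -0.18 e on O8 at the reactant end of the path and reaches -0.29 e on O8 at the transition state.

Energies come next. What follows is electronic energy at ωB97M-V/def2-TZVP on geometries from B3LYP-D3(BJ)/def2-SVP in the gas phase wherever nothing else is named, with each barrier counted from the separated molecules. Which pair of frontier orbitals should you look at? The gap from the HOMO of partner B to the LUMO of partner A at B3LYP-D3(BJ)/def2-SVP, 8.2 eV, is larger than the gap from the HOMO of partner A to the LUMO of partner B at B3LYP-D3(BJ)/def2-SVP, 5.2 eV.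

What does it cost to bring the partners into shape? The electronic distortion energy of partner A at B3LYP-D3(BJ)/def2-SVP in the gas phase, 2.6 kcal/mol, is smaller than that of partner B, 15.4 kcal/mol. Set against that cost stands an electronic interaction energy of -20.2 kcal/mol between the two distorted partners at the transition state at B3LYP-D3(BJ)/def2-SVP in the gas phase.

For the step as a whole, the calculation arrives at a -32.7 kcal/mol reaction energy in electronic energy between the separate, relaxed molecules of the two sides at ωB97M-V/def2-TZVP//B3LYP-D3(BJ)/def2-SVP in the gas phase.

And how high is the climb? The answer is a 10.1 kcal/mol barrier in electronic energy above the separated molecules at ωB97M-V/def2-TZVP//B3LYP-D3(BJ)/def2-SVP in the gas phase. The blind forecast of 9.0 kcal/mol for the barrier in electronic energy above the separated molecules at ωB97M-V/def2-TZVP//B3LYP-D3(BJ)/def2-SVP in the gas phase came out 1.1 kcal/mol too low, which counts as a hit.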